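The forecaster could see the two drawn molecules, the product, the list of bonds that change and the five-membered ring of reacting atoms at the saddle point. It saw no energy and no geometry. To fix names: partner A is `[O-:3][N+:6]#[C:2]C(F)(F)F`, which bears C2, O3 and N6, and partner B is `O=C1C=CC(=O)[C:8](Br)=[CH:5]1`, which bears C5 and C8. In the drawn structures C2 carries the trifluoromethyl group, C8 carries the bromine, and C5 carries a hydrogen. C2-C5 forms and O3-C8 forms, and the new ring is fused onto the six-membered ring of partner B.

The forecaster reasoned that the double bond of partner B, flanked by two carbonyl groups, was short of electrons. It expected C2 to reach the open, hydrogen-bearing C5 readily. The forecaster thought that the bromine would hamper the approach of O3 to C8, so the carbon-oxygen contact should be the longer of the two at the saddle point. On the energy side, the forecaster argued that the trifluoromethyl group would pull electrons out of partner A, so the pairing should be mismatched. It expected a barrier of middling height from this, and it thought that the energy released on ring closure would keep the barrier from going higher. From its two distances, set against product bonds and the starting separation, the forecaster judged that the transition state would be central.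

Now the geometry from the calculation. The optimised saddle point has C2-C5 measuring 2.11 Å at the transition state. On that carbon-carbon distance, the forecast of 2.18 Å for C2-C5 was 0.07 Å too long, which counts as a hit. The other new contact appears as O3-C8 measuring 2.48 Å. The forecast of 2.50 Å for O3-C8 was 0.02 Å too long, which counts as a hit.

How far have the bonds themselves come at this geometry? A word on terms is needed here: by bond order is meant the Wiberg bond order in the IAO basis, by charge the IAO charge, at B3LYP-D3(BJ)/def2-SVP. For the carbon-carbon contact, C2-C5 has made 34% of its change in bond order at the transition state. For the oxygen end, O3-C8 has made 17% of its change in bond order. The mean is stated directly: on average the two forming bonds stand at 26% of their change in bond order. As to where the saddle point lies along the way, the blind forecast that the transition state would be central does not hold: the transition state is early.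

The cost of getting there comes next, and the convention is this: what follows is electronic energy at ωB97M-V/def2-TZVP on geometries from B3LYP-D3(BJ)/def2-SVP in the gas phase wherever nothing else is named, with each barrier counted from the complex of the two partners. Splitting the climb between the partners, the 17.3 kcal/mol of electronic energy to distort partner A, the 5.0 kcal/mol of electronic energy to distort partner B and the electronic interaction energy of -16.8 kcal/mol between them add up to the barrier of 5.5 kcal/mol in electronic energy above the separated molecules at B3LYP-D3(BJ)/def2-SVP in the gas phase. Between the two distortion terms, the electronic distortion energy of partner B at B3LYP-D3(BJ)/def2-SVP in the gas phase, 5.0 kcal/mol, is smaller than that of partner A, 17.3 kcal/mol. The end of the path is reached with a -40.8 kcal/mol reaction energy in electronic energy between the minima at the two ends of the path at ωB97M-V/def2-TZVP//B3LYP-D3(BJ)/def2-SVP in the gas phase. Counted from the complex, the calculation finds a barrier of 15.8 kcal/mol in electronic energy above the complex of the two partners at ωB97M-V/def2-TZVP//B3LYP-D3(BJ)/def2-SVP in the gas phase. Regarding the height, the blind forecast of 13.0 kcal/mol for the barrier in electronic energy above the complex of the two partners at ωB97M-V/def2-TZVP//B3LYP-D3(BJ)/def2-SVP in the gas phase was 2.8 kcal/mol too low.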